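A student asks: my group keeps changing the substituent on the alkyne in this ring-forming reaction, so what else changes along with the barrier?

Which distance at the transition state goes along with the barrier across twelve members of one reaction? Start with one member as drawn, the 4-bromophenyl one: `C[C:3](C)=[S+:8][O-:2].Brc1ccc([C:7]#[CH:1])cc1>>C[C:3]1(C)[S:8][O:2][CH:1]=[C:7]1c1ccc(Br)cc1`. The molecule `C[C:3](C)=[S+:8][O-:2]` carries O2 on S8 and has a double bond between S8 and C3. In the alkyne `Brc1ccc([C:7]#[CH:1])cc1`, C7 bears the group that varies and C1 bears hydrogen. Two bonds form, C3-C7 and O2-C1. C3-S8 drops to a single bond, and C7-C1 goes from a triple bond to a double bond. In the product, C3, S8, O2, C1 and C7 stand in one ring. At the transition state the reacting atoms form a ring of five atoms in every member.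

What differs is the group on C7, attached directly to a reacting atom. The drawings sort the members into four groups. The 4-bromophenyl, 4-nitrophenyl and 4-methoxyphenyl members have a six-membered ring with a substituent at the para place. The 3-cyanophenyl, 3-nitrophenyl, 3-methoxyphenyl and 3,5-difluorophenyl members have theirs at meta places. The 2-furyl, 3-furyl and 2-thienyl members bring a five-membered ring holding one oxygen or sulfur atom. The cyclopropyl and isobutyl members join C7 through a saturated carbon.

How high is the barrier in each? What follows is electronic energy at ωB97M-V/def2-TZVP on geometries from B3LYP-D3(BJ)/def2-SVP in the gas phase wherever nothing else is named, with each barrier counted from the complex of the two partners. Beginning with the member drawn at the start, the barrier in electronic energy above the complex of the two partners at ωB97M-V/def2-TZVP//B3LYP-D3(BJ)/def2-SVP in the gas phase for the 4-bromophenyl member, 30.0 kcal/mol, and that for the 2-furyl member, 30.1 kcal/mol, are about the same. The next pair sets two six-membered rings side by side: the barrier in electronic energy above the complex of the two partners at ωB97M-V/def2-TZVP//B3LYP-D3(BJ)/def2-SVP in the gas phase for the 3,5-difluorophenyl member, 29.0 kcal/mol, and that for the 4-nitrophenyl member, 29.2 kcal/mol, are about the same. A five-membered ring meets a meta substituent in the following pair, where the barrier in electronic energy above the complex of the two partners at ωB97M-V/def2-TZVP//B3LYP-D3(BJ)/def2-SVP in the gas phase for the 2-thienyl member, 30.6 kcal/mol, and that for the 3-methoxyphenyl member, 30.3 kcal/mol, are about the same. Another such meeting has the barrier in electronic energy above the complex of the two partners at ωB97M-V/def2-TZVP//B3LYP-D3(BJ)/def2-SVP in the gas phase for the 3-cyanophenyl member, 29.3 kcal/mol, is lower than that for the 3-furyl member, 30.4 kcal/mol. Turning to a saturated carbon on C7, the barrier in electronic energy above the complex of the two partners at ωB97M-V/def2-TZVP//B3LYP-D3(BJ)/def2-SVP in the gas phase for the 3-nitrophenyl member, 29.2 kcal/mol, is lower than that for the cyclopropyl member, 30.6 kcal/mol. Two members remain, and the calculation gives a barrier of 30.2 kcal/mol in electronic energy above the complex of the two partners at ωB97M-V/def2-TZVP//B3LYP-D3(BJ)/def2-SVP in the gas phase for the isobutyl member. Beside it stands a barrier of 31.1 kcal/mol in electronic energy above the complex of the two partners at ωB97M-V/def2-TZVP//B3LYP-D3(BJ)/def2-SVP in the gas phase for the 4-methoxyphenyl member. Over the whole set the computed spread comes to a range of 2.1 kcal/mol between the lowest and the highest value of the barrier in electronic energy above the complex of the two partners at ωB97M-V/def2-TZVP//B3LYP-D3(BJ)/def2-SVP in the gas phase in the series.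

Now the two new bonds, group by group. The para-substituted rings have C3-C7 at 2.49 Å and O2-C1 at 1.89 Å at the transition state of the 4-bromophenyl member, C3-C7 at 2.65 Å and O2-C1 at 1.80 Å at the transition state of the 4-nitrophenyl member and C3-C7 at 2.45 Å and O2-C1 at 1.92 Å at the transition state of the 4-methoxyphenyl member. The five-membered rings show C3-C7 at 2.49 Å and O2-C1 at 1.89 Å at the transition state of the 2-furyl member, C3-C7 at 2.44 Å and O2-C1 at 1.93 Å at the transition state of the 3-furyl member and C3-C7 at 2.53 Å and O2-C1 at 1.87 Å at the transition state of the 2-thienyl member. Among the meta-substituted rings stand C3-C7 at 2.52 Å and O2-C1 at 1.87 Å at the transition state of the 3-cyanophenyl member and C3-C7 at 2.52 Å and O2-C1 at 1.86 Å at the transition state of the 3-nitrophenyl member. With them belong C3-C7 at 2.46 Å and O2-C1 at 1.90 Å at the transition state of the 3-methoxyphenyl member and C3-C7 at 2.51 Å and O2-C1 at 1.87 Å at the transition state of the 3,5-difluorophenyl member. A saturated carbon on C7 comes with C3-C7 at 2.31 Å and O2-C1 at 2.05 Å at the transition state of the cyclopropyl member and C3-C7 at 2.30 Å and O2-C1 at 2.06 Å at the transition state of the isobutyl member.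

Does the C3-C7 distance at the transition state go along with the barrier? Among the twelve members, in every pair that differs in both, the lower barrier in electronic energy above the complex of the two partners at ωB97M-V/def2-TZVP//B3LYP-D3(BJ)/def2-SVP in the gas phase goes with the longer C3-C7 distance at the transition state; in four further pairs the barrier differs though that distance does not. And the O2-C1 distance at the transition state? Among the twelve members, in every pair that differs in both, the lower barrier in electronic energy above the complex of the two partners at ωB97M-V/def2-TZVP//B3LYP-D3(BJ)/def2-SVP in the gas phase goes with the shorter O2-C1 distance at the transition state; in six further pairs the barrier differs though that distance does not.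

The bond orders are of Wiberg's kind, in the IAO basis and the charges are IAO charges, at B3LYP-D3(BJ)/def2-SVP. How far has the whole change come at the saddle point? The transition state is early in all twelve members. Among the para-substituted rings, at the transition state of the 4-nitrophenyl member, O2-C1 is further along than C3-C7. For the saturated carbon on C7, at the transition state of the isobutyl member, C3-C7 and O2-C1 are about equally far along, and at the transition state of the cyclopropyl member, C3-C7 and O2-C1 are about equally far along.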